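`CO/[CH:9]=[CH:3]/[CH:2]=[CH2:6].CO/[CH:8]=[CH:1]/[N+](=O)[O-]`

Six reacting atoms form the ring in which the bonds change: C9, C3, C2 and C6 of the diene `CO/[CH:9]=[CH:3]/[CH:2]=[CH2:6]`, and C8 and C1 of the dienophile `CO/[CH:8]=[CH:1]/[N+](=O)[O-]`. A methoxy group stands on C9 and another on C8, the nitro group stands on C1, and C6 is the methylene end of the diene. Two new carbon-carbon bonds close the ring. In the drawn product C2-C3 rises to a double bond, and C3-C9, C6-C2 and C8-C1 each drop to a single bond.

Which carbon of the dienophile meets which end of the diene? Every path puts one new bond on C6 and one on C9, and two pairings exist. The reaction `CO/[CH:9]=[CH:3]/[CH:2]=[CH2:6].CO/[CH:8]=[CH:1]/[N+](=O)[O-]>>CO[C@H:9]1[CH:3]=[CH:2][CH2:6][C@H:8](OC)[C@H:1]1[N+](=O)[O-]` is the endo ortho path, with C6-C8 and C9-C1 as its new bonds, and the exo ortho path makes the same two bonds. The reaction `CO/[CH:9]=[CH:3]/[CH:2]=[CH2:6].CO/[CH:8]=[CH:1]/[N+](=O)[O-]>>CO[C@H:9]1[CH:3]=[CH:2][CH2:6][C@H:1]([N+](=O)[O-])[C@H:8]1OC` is the exo meta path, with C6-C1 and C9-C8 as its new bonds, and the endo meta path makes the same two bonds. That gives four paths from one pair of molecules. How long are the new bonds at each transition state, how high is each barrier, and what goes with the barrier?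

The distances come next. On the ortho side the optimised structures show 1.98 Å for C6-C8 and 2.60 Å for C9-C1 at the transition state of the endo ortho path, beside 1.92 Å for C6-C8 and 2.80 Å for C9-C1 at the transition state of the exo ortho path. On the meta side the calculation has 2.18 Å for C6-C1 and 2.22 Å for C9-C8 at the transition state of the exo meta path, beside 2.12 Å for C6-C1 and 2.24 Å for C9-C8 at the transition state of the endo meta path.

The charges are IAO charges and the bond orders are of Wiberg's kind, in the IAO basis, at B3LYP-D3(BJ)/def2-SVP. Which of the two new bonds has come further on each path? On the ortho side, at the transition state of the endo ortho path, C9-C1 is less advanced than C6-C8, and at the transition state of the exo ortho path, C6-C8 is further along than C9-C1. On the meta side, at the transition state of the exo meta path, C6-C1 and C9-C8 are about equally far along, and C6-C1 and C9-C8 are about equally far along at the transition state of the endo meta path. And where on the path do these four structures stand? The transition state is early in all four paths.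

How high is each barrier? Here the level is ωB97M-V/def2-TZVP//B3LYP-D3(BJ)/def2-SVP in the gas phase, energies are told in electronic energy and a barrier is measured from the separated molecules, save where something else is named. The calculation places the four paths as follows: in rising order of the barrier in electronic energy above the separated molecules at ωB97M-V/def2-TZVP//B3LYP-D3(BJ)/def2-SVP in the gas phase: the endo ortho path, 17.4 kcal/mol; the exo ortho path, 18.9 kcal/mol; the exo meta path, 21.1 kcal/mol; the endo meta path, 22.4 kcal/mol. Across the series it has a range of 5.0 kcal/mol between the lowest and the highest value of the barrier in electronic energy above the separated molecules at ωB97M-V/def2-TZVP//B3LYP-D3(BJ)/def2-SVP in the gas phase in the series.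

What separates the two ortho paths? In the calculation, the barrier in electronic energy above the separated molecules at ωB97M-V/def2-TZVP//B3LYP-D3(BJ)/def2-SVP in the gas phase of the exo ortho path lies 1.5 kcal/mol above that of the endo ortho path. The endo ortho path is favoured over the exo ortho path, of the paths computed. Some of the levels tried name another path, and this verdict is that of ωB97M-V/def2-TZVP. For the same pair the calculation also has a barrier on the endo ortho path of 10.4 kcal/mol in electronic energy above the separated molecules at B3LYP-D3(BJ)/def2-SVP in the gas phase, beside a barrier on the exo ortho path of 10.6 kcal/mol in electronic energy above the separated molecules at B3LYP-D3(BJ)/def2-SVP in the gas phase.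

Now the charges, beginning with C6, the methylene end of the diene. In rising order of the charge on C6 at the transition state: the endo ortho path, -0.30 e, and the exo ortho path, -0.29 e, about the same; the endo meta path, -0.25 e, and the exo meta path, -0.25 e, about the same. Does the charge on C6 at the transition state go along with the barrier here?

Among the four paths, in every pair that differs in both, the lower barrier in electronic energy above the separated molecules at ωB97M-V/def2-TZVP//B3LYP-D3(BJ)/def2-SVP in the gas phase goes with the more negative charge on C6 at the transition state; in two further pairs the barrier differs though that charge does not.

Now C9, the diene carbon with the methoxy group. In rising order of the charge on C9 at the transition state: the endo meta path, 0.05 e, and the exo meta path, 0.06 e, about the same; the endo ortho path, 0.13 e, and the exo ortho path, 0.14 e, about the same. Does the charge on C9 at the transition state go along with the barrier here?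

Among the four paths, in every pair that differs in both, the lower barrier in electronic energy above the separated molecules at ωB97M-V/def2-TZVP//B3LYP-D3(BJ)/def2-SVP in the gas phase goes with the more positive charge on C9 at the transition state; in two further pairs the barrier differs though that charge does not.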